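One pair of starting molecules, two named paths. I begin with the dipole `[CH2:8]=[NH+:6][CH2-:2]` and the alkene `C/[CH:4]=[CH:7]/C1CCCC1`. The dipole is a chain of three atoms: C8, N6 and C2. It has a positive charge drawn on N6 and a negative charge drawn on C2. The alkene carries a methyl group on C4 and a cyclopentyl ring on C7.

I write the endo path out in full: `[CH2:8]=[NH+:6][CH2-:2].C/[CH:4]=[CH:7]/C1CCCC1>>C[C@@H:4]1[CH2:8][NH:6][CH2:2][C@H:7]1C1CCCC1`. C8 bonds to C4, and C2 bonds to C7. Those two new bonds close a ring of five atoms: C4, C8, N6, C2 and C7. In the same step C8-N6 drops to a single bond, and C4-C7 drops to a single bond as well.

The exo path makes the very same bonds. What differs is the name and the shape of the transition state. As drawn, the endo path ends at `C[C@@H:4]1[CH2:8][NH:6][CH2:2][C@H:7]1C1CCCC1`, the exo path at `C[C@H:4]1[CH2:8][NH:6][CH2:2][C@@H:7]1C1CCCC1`. The two drawings carry opposite stereo marks at C4 and at C7, but they are simply mirror images, and each of the two paths gives both. The bond list gives me nothing to separate them, so I turn to the open questions. How long are the two new bonds at each transition state? How far have they come? How high is each barrier? Does either path stand apart?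

I take the endo path now. Its reacting atoms form a ring of five atoms at the transition state. Which of the two new bonds is the shorter there? C8-C4 at the endo transition state, 2.45 Å, is shorter than C2-C7, 2.53 Å. Length alone leaves progress open, and for progress I need bond orders. The bond orders are of Wiberg's kind, in the IAO basis, at B3LYP-D3(BJ)/def2-SVP. On that measure, at the endo transition state, C8-C4 and C2-C7 are about equally far along.

Next, the exo path, with the same two questions. Which new bond is the shorter here? C2-C7 at the exo transition state, 2.46 Å, is shorter than C8-C4, 2.50 Å. And the progress? C2-C7 and C8-C4 are about equally far along at the exo transition state.

Both structures are in hand, and I can move on to energies. Unless something else is named, an energy here is an electronic energy at ωB97M-V/def2-TZVP on geometries from B3LYP-D3(BJ)/def2-SVP in the gas phase and a barrier is counted from the separated molecules. Both paths start from one common zero, the separated pair. What barriers do they come to? In the calculation, the barrier in electronic energy above the separated molecules at ωB97M-V/def2-TZVP//B3LYP-D3(BJ)/def2-SVP in the gas phase on the endo path, 2.8 kcal/mol, and that on the exo path, 2.5 kcal/mol, are about the same. How wide is the gap? Here the barrier in electronic energy above the separated molecules at ωB97M-V/def2-TZVP//B3LYP-D3(BJ)/def2-SVP in the gas phase of the exo path and that of the endo path lie 0.3 kcal/mol apart, which counts as about the same. I commit to the verdict at this point: the exo path and the endo path lie too close to name a winner.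

Now I set the two transition states side by side, one new bond at a time. Take the bond at the methyl-bearing carbon: C8-C4 at the exo transition state, 2.50 Å, is longer than that bond at the endo transition state, 2.45 Å. Then the bond at the ring-bearing carbon: C2-C7 at the exo transition state, 2.46 Å, is shorter than that bond at the endo transition state, 2.53 Å. Where on the path do the two structures stand? The transition state is early in both paths. And the progress of the two bonds, path against path? The two paths are about the same in the share of its change in bond order that C8-C4 has made and the share of its change in bond order that C2-C7 has made, all at the transition state.

Two questions remain. What happens at the far end of each path, once the ring is closed? The reaction energy in electronic energy between the separate, relaxed molecules of the two sides at ωB97M-V/def2-TZVP//B3LYP-D3(BJ)/def2-SVP in the gas phase on the endo path, -71.9 kcal/mol, and that on the exo path, -71.9 kcal/mol, are about the same. How do the two barriers look at the level that gave the geometries? The barrier in electronic energy above the separated molecules at B3LYP-D3(BJ)/def2-SVP in the gas phase on the endo path, 0.5 kcal/mol, and that on the exo path, 0.2 kcal/mol, are about the same.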